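What sits on or next to the reacting atoms? The drawing answers that: `CCOC(=O)[C:2]1=[CH:6][CH2:4][S:5](=O)(=O)[C@H:9]1C>>CCOC(=O)/[C:2]([CH:6]=[CH2:4])=[CH:9]/C.O=[S:5]=O`. The reactant holds a ring of five atoms. S5 is a ring member and carries two oxygens, and it is bonded to C4 and to C9. C9 carries a methyl group and one hydrogen. C2, next to C9, carries the ester group. C6 carries one hydrogen and stands between C2 and C4. C4 is a methylene, with no group on it at all. On the right of the arrow S5 has left with both its oxygens as sulfur dioxide, and the carbon chain C4, C6, C2, C9 remains, with the ester group still on C2 and the methyl group still on C9.

What must change to get from one side to the other? C4-S5 breaks and C9-S5 breaks. C4-C6 rises to a double bond, C2-C9 rises to a double bond, and C6-C2 drops to a single bond. The step drawn here, read from left to right, is a cheletropic loss of sulfur dioxide from a 3-sulfolene to a diene.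

Four things remain to be asked of this step: how high its path climbs, where the top lies, whether there is one top, and whether the two carbon-sulfur bonds give way in sequence.

What would one look for from the structures alone? The forecaster reasoned that radical or cationic character at C9 would be stabilised by the methyl group and by conjugation through the forming C2-C9 double bond into the ester, but it was mistaken about the ester, which sits on the middle carbon of the allyl unit, where such character does not spread. The forecaster argued that the methylene end C4 would have no such help, and was again mistaken about the ester, since a radical at C4 would be conjugated with that group through C6-C2. It concluded that C9-S5 would lengthen ahead of C4-S5. The path was expected to have a single stage with one transition state and no intermediate. The forecaster reasoned that both carbon-sulfur bonds would have to stretch before the diene conjugation and the bonding in the newly formed sulfur dioxide compensated. It concluded that the transition state should lie central on the path. The forecaster assumed that the ester and the methyl group would lower the barrier, and it guessed a figure for the climb.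

What has to be fixed before any height can mean something? Two conventions come in here. Energies are given in electronic energy at B3LYP-D3(BJ)/def2-SVP in the gas phase, unless something else is named, and a barrier is counted from the minimum at the reactant end of the path. By bond order is meant the Wiberg bond order in the IAO basis, by charge the IAO charge.

The two bonds to watch along the path are C4-S5 and C9-S5, and their lengths and bond orders are what has to be looked at at each point. Where do they stand near the start of the stretch in which the bonds change? 1% into the stretch of the path in which the bonds change, the electronic energy at B3LYP-D3(BJ)/def2-SVP in the gas phase stands at 7.1 kcal/mol above the minimum at the reactant end of the path; C4-S5 is 1.90 Å long (bond order 0.69), C9-S5 is 1.88 Å long (0.69).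

Next comes the height. How far above the minimum at the reactant end does the top of the path stand? The calculation gives a 22.6 kcal/mol barrier in electronic energy above the minimum at the reactant end of the path at B3LYP-D3(BJ)/def2-SVP in the gas phase. Beside it stands a 37.2 kcal/mol barrier in electronic energy above the minimum at the reactant end of the path at ωB97M-V/def2-TZVP//B3LYP-D3(BJ)/def2-SVP in the gas phase. Now the height itself: the blind forecast of 31.0 kcal/mol for the barrier in electronic energy above the minimum at the reactant end of the path at B3LYP-D3(BJ)/def2-SVP in the gas phase was 8.4 kcal/mol too high.

Where along the stretch does that top lie? The transition state lies at 51% of the stretch of the path in which the bonds change. The blind forecast that the transition state would be central holds: judged by how far the bond changes have come, the transition state is central.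

Does the path have one top, or a resting place between two tops? The forecast that the path would run in one stage holds: the path has a single stage.

That leaves the two carbon-sulfur bonds. Do they change together or one after the other? In the calculation, C4-S5 reaches half of its change at 42% of the stretch of the path in which the bonds change, and C9-S5 reaches half of its change at 49% of that stretch. As for the sequence, the blind forecast that C9-S5 would change before C4-S5 along the path has the numbers leaning against it: they put C4-S5 ahead, though not by enough on every measure for a firm call.

What is left of the two bonds near the far edge of the stretch? 98% into the stretch of the path in which the bonds change, the electronic energy at B3LYP-D3(BJ)/def2-SVP in the gas phase stands at 12.3 kcal/mol above the minimum at the reactant end of the path; C4-S5 is 2.86 Å long (bond order 0.05), C9-S5 is 2.79 Å long (0.06). The point at 98% of that stretch is not the path's end: its energy stands 11.4 kcal/mol above the minimum at the product end of the path. The step comes out with a reaction energy of 0.9 kcal/mol in electronic energy between the minima at the two ends of the path at B3LYP-D3(BJ)/def2-SVP in the gas phase. For steps of this kind the more reliable ωB97M-V/def2-TZVP puts the reaction energy about 13 kcal/mol higher than B3LYP-D3(BJ)/def2-SVP does, which would make it about +14 kcal/mol for this step.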